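Only the structures, the bonds that change, the level and the medium lay open to the forecaster; no number of the calculation was in view. The step as drawn is `FC(F)(F)/[C:5]([CH:3]=[CH2:2])=[CH:8]\COC/[CH:4]=[CH:7]/C(F)(F)F>>FC(F)(F)[C:5]1=[CH:3][CH2:2][C@H:7](C(F)(F)F)[C@H:4]2COC[C@H:8]12`. As drawn, from left to right, this step is an intramolecular Diels-Alder reaction. In the reactant, C5 carries a trifluoromethyl group and stands between C3 and C8. C3 is doubly bonded to the methylene end C2, and C5 is doubly bonded to C8, which gives the diene. The second alkene joins C4 to C7, and C7 carries the other trifluoromethyl group. Two methylene groups around an ether oxygen tie C8 to C4. Two bonds form, C2-C7 and C8-C4. C3-C5 rises to a double bond, while C2-C3, C5-C8 and C7-C4 each drop to a single bond. The product is a six-membered carbocycle fused to a five-membered ring that contains the ether oxygen.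

The forecaster argued that the trifluoromethyl group on C5 would make the diene electron-poor and would weaken the electronic match. It also reasoned that closing a trans-fused ring system through the short ether tether would cost energy, and it expected both effects to raise the barrier. The forecaster reasoned that the trifluoromethyl group would make C7 the more electron-poor end of the dienophile (probably a mistake, since such a group usually makes the far carbon, here C4, the electron-poor one) and that C2 would be the less encumbered end of the diene. It expected C2-C7 to be the shorter forming bond because C8 and C4 should be constrained by the closing tether ring. The forecaster argued that the forming bonds would still be long and that the diene would still show double-bond character. It concluded that the transition state would be central.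

What follows is free energy (low modes after Grimme, 1 M) at ωB97M-V/def2-TZVP on geometries from B3LYP-D3(BJ)/def2-SVP in the gas phase wherever nothing else is named, with each barrier counted from the minimum at the reactant end of the path. The saddle point of this step has a single imaginary frequency of 384i cm-1, and the path has a single stage. Crossing it costs a 21.7 kcal/mol barrier in free energy (low modes after Grimme, 1 M) above the minimum at the reactant end of the path at ωB97M-V/def2-TZVP//B3LYP-D3(BJ)/def2-SVP in the gas phase. The blind forecast of 33.0 kcal/mol for the barrier in free energy (low modes after Grimme, 1 M) above the minimum at the reactant end of the path at ωB97M-V/def2-TZVP//B3LYP-D3(BJ)/def2-SVP in the gas phase came out 11.3 kcal/mol too high. For the step as a whole, the calculation has a reaction energy in free energy (low modes after Grimme, 1 M) between the minima at the two ends of the path at ωB97M-V/def2-TZVP//B3LYP-D3(BJ)/def2-SVP in the gas phase that comes to -40.9 kcal/mol.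

The geometry of the new bonds comes next. At the methylene end of the diene, the optimised structure has a C2-C7 distance of 2.39 Å at the transition state and a C2-C7 distance of 1.54 Å at the product end of the path. The blind forecast of 2.20 Å for C2-C7 at the transition state came out 0.19 Å too short. On the tether side, the computed path has a C8-C4 distance of 2.17 Å and a C8-C4 distance of 1.53 Å at the product end of the path. The blind forecast of 2.50 Å for C8-C4 at the transition state came out 0.33 Å too long.

How far have the bonds come at this point? By bond order is meant the Wiberg bond order in the IAO basis, by charge the IAO charge, at B3LYP-D3(BJ)/def2-SVP. The two new bonds show a C2-C7 bond order of 0.29 at the transition state and a C8-C4 bond order of 0.33. Within the diene the calculation finds a C3-C5 bond order of 1.31, a C2-C3 bond order of 1.57 and a C5-C8 bond order of 1.45. The alkene of the tether arm comes with a C7-C4 bond order of 1.51. On average the two forming bonds stand at 32% of their change in bond order, with a synchronicity of 0.93 at the transition state. The blind forecast that the transition state would be central does not hold: the saddle point is early.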